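`Cl[C:1]([CH:5]=[CH2:6])=[CH2:3].CC(=O)/[CH:9]=[CH:4]/Cl`

Notes to self on this cycloaddition. Bonds to be made: C6-C4 forms and C3-C9 forms. Those are the only new bonds, and as drawn nothing breaks outright. Within the diene `Cl[C:1]([CH:5]=[CH2:6])=[CH2:3]`, C6-C5 drops to a single bond, C1-C3 drops to a single bond, and C5-C1 rises to a double bond. In the other partner, `CC(=O)/[CH:9]=[CH:4]/Cl`, C4-C9 drops to a single bond. The product is `CC(=O)[C@H:9]1[CH2:3][C:1](Cl)=[CH:5][CH2:6][C@@H:4]1Cl`, a cyclohexene carrying chlorine on C1 and on C4 and the acetyl group on C9.

At the saddle point the reacting atoms form a ring of six atoms, C1, C3, C9, C4, C6 and C5; the diene is s-cis and the approach is endo. All geometries, the saddle point and the minima on both sides, were optimised at B3LYP-D3(BJ)/def2-SVP. Every other level below is a single point on those structures.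

Questions to carry along: how high is the barrier at the level of the geometries? What does each of the other levels give for it? How much energy is released on ring closure, level by level? And what does the dispersion term do here?

Convention before any number: barriers are counted from the separated molecules; unless something else is named they are given in electronic energy, in the gas phase, at B3LYP-D3(BJ)/def2-SVP.

Starting with the geometries' own level, the calculation gives a barrier of 10.4 kcal/mol in electronic energy above the separated molecules at B3LYP-D3(BJ)/def2-SVP in the gas phase. Leaving the dispersion term out with the same basis set, I get a barrier of 22.4 kcal/mol in electronic energy above the separated molecules at B3LYP/def2-SVP//B3LYP-D3(BJ)/def2-SVP in the gas phase. With the other basis set the entry is a barrier of 22.4 kcal/mol in electronic energy above the separated molecules at B3LYP/6-31G(d)//B3LYP-D3(BJ)/def2-SVP in the gas phase. The remaining level yields a barrier of 13.0 kcal/mol in electronic energy above the separated molecules at M06-2X/6-31G(d)//B3LYP-D3(BJ)/def2-SVP in the gas phase.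

Reaction energies, same order of levels. The home level has a -48.0 kcal/mol reaction energy in electronic energy between the separate, relaxed molecules of the two sides at B3LYP-D3(BJ)/def2-SVP in the gas phase. Next comes a -37.8 kcal/mol reaction energy in electronic energy between the separate, relaxed molecules of the two sides at B3LYP/def2-SVP//B3LYP-D3(BJ)/def2-SVP in the gas phase. Then there is a -37.9 kcal/mol reaction energy in electronic energy between the separate, relaxed molecules of the two sides at B3LYP/6-31G(d)//B3LYP-D3(BJ)/def2-SVP in the gas phase. The final entry is a -53.8 kcal/mol reaction energy in electronic energy between the separate, relaxed molecules of the two sides at M06-2X/6-31G(d)//B3LYP-D3(BJ)/def2-SVP in the gas phase.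

Now the shifts against the home level. On the dispersion question, at B3LYP-D3(BJ)/def2-SVP, in electronic energy, the D3(BJ) dispersion term lowers the barrier, counted from the separated molecules, by 12.0 kcal/mol. For the next level, set against B3LYP-D3(BJ)/def2-SVP, B3LYP/6-31G(d)//B3LYP-D3(BJ)/def2-SVP raises the barrier, counted from the separated molecules, by 12.0 kcal/mol, both in electronic energy in the gas phase. And to finish, set against B3LYP-D3(BJ)/def2-SVP, M06-2X/6-31G(d)//B3LYP-D3(BJ)/def2-SVP raises the barrier, counted from the separated molecules, by 2.6 kcal/mol, both in electronic energy in the gas phase.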